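`C[C:7]1(C)[O:9][CH:5]=[C:6]1c1cc(F)cc(F)c1>>C[C:7](C)=[C:6](c1cc(F)cc(F)c1)[CH:5]=[O:9]`

`CCC(=O)[C:6]1=[CH:5][O:9][C:7]1(C)C>>CCC(=O)[C:6]([CH:5]=[O:9])=[C:7](C)C`

Read from left to right, both reactions drawn here are of one class: each is a four-electron ring opening of a 2H-oxete.

Common to the 3,5-difluorophenyl member and the propanoyl member is a four-membered ring of three carbon atoms and one oxygen atom, with a carbon-carbon double bond in the ring and two methyl groups on its saturated carbon. By the labels, the ring runs from C7 to O9, C5, C6 and back to C7; C7 bears the two methyl groups, C5 bears a hydrogen atom, and C5-C6 is the ring double bond. In both reactions O9-C7 breaks, and no new bond forms between atoms that were apart. O9-C5 rises to a double bond, C6-C7 rises to a double bond, and C5-C6 drops to a single bond. The one group that differs sits on C6, an atom directly bonded to C7, which is an end of the breaking bond. In the 3,5-difluorophenyl member this group is a benzene ring with fluorine atoms at both meta positions; in the propanoyl member it is a carbonyl group carrying an ethyl chain, joined to C6 through the carbonyl carbon. Each product is an open chain: C5 and O9 form an aldehyde group on C6, and C7 with its two methyl groups stands at the other end of the C6-C7 double bond.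

For either member a barrier is the height above the reactant at its lowest located minimum; the energies at both levels rest on the geometries optimised at B3LYP-D3(BJ)/def2-SVP; electronic energy and the gas phase hold for every barrier here; which barrier is the lower is said only for gaps over 1.0 kcal/mol.

For the 3,5-difluorophenyl member the barrier at M06-2X/def2-TZVP is 30.3 kcal/mol, for the propanoyl member it is 26.1 kcal/mol; the gap is 4.2 kcal/mol, and the lower barrier is the propanoyl member's.

At ωB97M-V/def2-TZVP one finds a barrier of 27.8 kcal/mol for the 3,5-difluorophenyl member and of 23.5 kcal/mol for the propanoyl member; the propanoyl member's is the lower by 4.3 kcal/mol.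

Going from M06-2X/def2-TZVP to ωB97M-V/def2-TZVP, the barrier of the 3,5-difluorophenyl member moves by -2.5 kcal/mol, that of the propanoyl member by -2.6 kcal/mol; with its sign, as the propanoyl member's barrier less the 3,5-difluorophenyl member's, the gap reads -4.2 kcal/mol and then -4.3 kcal/mol: a move of 0.1 kcal/mol.

Among 368 counted pairs that 264 reactions of the class form, a gap moves by 0.2 kcal/mol in the median where a barrier moves by 2.6 kcal/mol (sizes alone), and by 0.4 kcal/mol or less in eight pairs of ten; the order that is called at M06-2X/def2-TZVP, in 296 pairs, stands at ωB97M-V/def2-TZVP in 288, is turned round in none and is too close to call in 8; this pair is among those counted.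

If a further pair of this class is in question, the estimate of the gap at ωB97M-V/def2-TZVP is the gap at M06-2X/def2-TZVP, to within 0.4 kcal/mol in eight cases of ten; a single barrier is another matter: its median move, 2.6 kcal/mol, is at least twice the gap's, 0.2 kcal/mol; how true either level is lies outside these numbers.

Here the gap moves by 0.1 kcal/mol and so lies within the 0.4 kcal/mol that eight of ten keep; the pair's order holds: the propanoyl member has the lower barrier at M06-2X/def2-TZVP and at ωB97M-V/def2-TZVP.

How often such an estimate holds was counted on some computed cases of the class; for further cases it may hold less often.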